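`CCOC(=O)[C:5]1=[C:7](C)[CH2:4][C:1](=[O:3])[CH2:6]1>>CCOC(=O)[C:5]([C:7](C)=[CH2:4])=[CH2:6].[C-:1]#[O+:3]`

`CC(=O)c1ccc([C:5]2=[C:7](C)[CH2:4][C:1](=[O:3])[CH2:6]2)cc1>>CC(=O)c1ccc([C:5]([C:7](C)=[CH2:4])=[CH2:6])cc1.[C-:1]#[O+:3]`

One class holds both reactions shown: taken from left to right as drawn, either one is a cheletropic loss of carbon monoxide from a cyclic ketone to a diene.

Same in both the ethoxycarbonyl member and the 4-acetylphenyl member: the left-hand side is a single molecule, a cyclic ketone with a five-membered ring. Its ring atoms, in order, are C1, C4, C7, C5 and C6. C1 is the carbonyl carbon and carries O3, C4 and C6 are methylene carbons, C5 and C7 share the ring double bond, and C7 bears a methyl group. The right-hand side is two molecules, an open-chain diene and carbon monoxide. Two bonds break, C4-C1 and C6-C1, and the ring is gone. C1 and O3 make up the carbon monoxide, where C1-O3 is drawn as a triple bond, with a formal negative charge on C1 and a formal positive charge on O3. C4-C7 rises to a double bond, and so does C5-C6, while C7-C5 drops to a single bond. The diene chain reads C4, C7, C5, C6, with C4 and C6 as its methylene ends.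

The group that differs stands on C5. In the ethoxycarbonyl member it is an ester group, joined to C5 through its carbonyl carbon, which also carries the ethoxy group. In the 4-acetylphenyl member it is a benzene ring, joined to C5 through one ring carbon, with an acetyl group on the ring carbon opposite. On the left-hand side C5 is a ring carbon, on the right-hand side an inner carbon of the diene. On both sides the group is attached directly to an atom whose bonds change.

The structures of reactants and products were optimised once, in the gas phase, and both media use them; the reaction energies compared are electronic ones, from the single level B3LYP-D3(BJ)/def2-SVP; right-hand side less left-hand side, taken between the separate, relaxed molecules of the two sides: that is either member's reaction energy; lower means more negative or less positive, and a lower member is named only where the two differ by more than 1.0 kcal/mol.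

The ethoxycarbonyl member's reaction energy in the gas phase amounts to 35.9 kcal/mol, the 4-acetylphenyl member's to 32.8 kcal/mol; the 4-acetylphenyl member's reaction energy is the lower of the two, by 3.1 kcal/mol.

Taken in a conductor-like polarizable continuum model of acetonitrile, the reaction energy is 38.6 kcal/mol in the ethoxycarbonyl member's case and 35.7 kcal/mol in the 4-acetylphenyl member's, so that the 4-acetylphenyl member lies 2.9 kcal/mol lower.

Run the 4-acetylphenyl member's reaction forwards and the ethoxycarbonyl member's backwards, on paper: the energy of that exchange is the 4-acetylphenyl member's reaction energy less the ethoxycarbonyl member's.

Putting the conductor-like model of acetonitrile in place of the gas phase shifts the ethoxycarbonyl member's reaction energy by +2.7 kcal/mol and the 4-acetylphenyl member's by +2.9 kcal/mol; the difference between the two changes by 0.2 kcal/mol, from -3.1 kcal/mol to -2.9 kcal/mol.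

From 264 reactions of this class 320 pairs were formed and counted: the median sizes are 2.3 kcal/mol for the shift of a reaction energy and 0.4 kcal/mol for the change of a difference; in eight pairs out of ten the change stays at 0.9 kcal/mol or less; for the 192 pairs that can be ranked in the gas phase, the ranking in the conductor-like model of acetonitrile is the same in 175, reversed in none and too close to call in 17; this pair is part of that count.

In the case of one more pair from this class, the difference in the gas phase serves as the estimate in the conductor-like model of acetonitrile, to within 0.9 kcal/mol eight times out of ten; in 175 of the 192 ranked pairs the lower member stays the same; single reaction energies are shifted at least twice as much, 2.3 kcal/mol against 0.4 kcal/mol in the median; what is measured is the change of medium, not the error of the continuum model.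

Held against that rule, this pair's difference changes by 0.2 kcal/mol, within the rule's 0.9 kcal/mol; the 4-acetylphenyl member stays the lower member, in the gas phase and in the conductor-like model of acetonitrile.

How often such an estimate holds was counted on some computed cases of the class; for further cases it may hold less often.

With the geometries unchanged, a better level, ωB97M-V/def2-TZVP, gives gas-phase reaction energies of +30.4 kcal/mol for the ethoxycarbonyl member and +26.7 kcal/mol for the 4-acetylphenyl member.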